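`FC(F)[C:6]1=[CH:9][C:1](=[O:5])[C:3](=[O:8])[O:2]1>>FC(F)[C:6]([CH:9]=[C:1]=[O:5])=[O:2].[C-:3]#[O+:8]`

`COc1ccc([C:6]2=[CH:9][C:1](=[O:5])[C:3](=[O:8])[O:2]2)cc1>>COc1ccc([C:6]([CH:9]=[C:1]=[O:5])=[O:2])cc1.[C-:3]#[O+:8]`

One class holds both reactions shown: taken from left to right as drawn, either one is a loss of carbon monoxide from a furan-2,3-dione to an alpha-oxoketene.

The single change between the two reactions is the group on C6: the difluoromethyl member carries a difluoromethyl group there, the 4-methoxyphenyl member a 4-methoxyphenyl group. The left-hand side of each reaction holds one molecule, a five-membered ring of C6, C9, C1, C3 and O2, with O5 on C1 and O8 on C3. The right-hand side holds two molecules: an open chain running from O2 through C6, C9 and C1 to O5, and carbon monoxide, made up of C3 and O8.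

In both members, O2-C3 and C3-C1 are gone on the right-hand side, and the ring is gone with them. No two atoms are bonded on the right that stand unbonded on the left; what is new there is the multiplicity of four bonds. O2-C6 is single on the left and double on the right. C1-C9 is likewise single on the left and double on the right. C3-O8 is double on the left and triple on the right. C9-C6 drops to a single bond.

On both sides of both reactions the changed group stands on C6, itself an atom whose bonds change, and C6 is bonded to O2 and C9 on each side. In the difluoromethyl member, the carbon bearing the two fluorines is the atom bonded to C6. In the 4-methoxyphenyl member, a carbon of the benzene ring is bonded to C6, and the methoxy group stands at the opposite ring position, further off.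

The four reaction energies are computed at B3LYP-D3(BJ)/def2-SVP for the gas phase; neither kind of energy has structures of its own: structures and harmonic frequencies are those of B3LYP-D3(BJ)/def2-SVP; right-hand side less left-hand side, taken between the separate, relaxed molecules of the two sides: that is either member's reaction energy; lower means further towards the negative; at 1.0 kcal/mol or less apart, two reaction energies are too close to call; free energy is meant at 298.15 K, with each molecule as an ideal gas at 1 atm; where one molecule becomes two, vibration is traded for the free motion of a further molecule, and the entropy so gained puts the reaction energy in free energy below the electronic one.

In electronic energy the difluoromethyl member shows a reaction energy of 16.5 kcal/mol, the 4-methoxyphenyl member one of 23.5 kcal/mol, so that the difluoromethyl member lies 7.0 kcal/mol lower.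

For the reaction energy in free energy the calculation returns 0.8 kcal/mol for the difluoromethyl member and 7.4 kcal/mol for the 4-methoxyphenyl member: a difference of 6.6 kcal/mol, and the difluoromethyl member lies lower.

On paper, the 4-methoxyphenyl member's reaction forwards and the difluoromethyl member's backwards add up to an exchange, whose energy is the 4-methoxyphenyl member's reaction energy less the difluoromethyl member's.

The step from electronic energy to free energy changes the reaction energy of the difluoromethyl member by -15.7 kcal/mol and that of the 4-methoxyphenyl member by -16.1 kcal/mol; with its sign, the difference is +7.0 kcal/mol before and +6.6 kcal/mol after the change, 0.4 kcal/mol apart.

The count for this class covers 341 pairs built from 235 reactions: 0.3 kcal/mol is the median size of a difference's change, 15.7 kcal/mol that of a reaction energy's shift; in eight pairs out of ten the change is 0.6 kcal/mol or less; ranking is possible in electronic energy for 196 pairs: in free energy the ranking comes out the same in 188, opposite in none, too close to call in 8; this pair is part of that count.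

Looking ahead to the next pair of this class, the difference in electronic energy serves as the estimate in free energy, to within 0.6 kcal/mol eight times out of ten; the lower member stays the lower in 188 of 196 pairs that can be ranked; the 0.3 kcal/mol of a difference compares with 15.7 kcal/mol for a reaction energy on its own: at least double; the accuracy of the harmonic treatment is not what these counts test.

Carried over unchanged, this pair's difference would be off by 0.4 kcal/mol, within the 0.6 kcal/mol allowed; the ranking is the same both times: the difluoromethyl member lies lower in electronic energy and in free energy.

How often such an estimate holds was counted on some computed cases of the class; for further cases it may hold less often.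

B3LYP-D3(BJ)/def2-SVP puts the electronic reaction energies too high: on the same geometries ωB97M-V/def2-TZVP gives +9.9 kcal/mol for the difluoromethyl member and +15.1 kcal/mol for the 4-methoxyphenyl member. In free energy that makes -5.8 kcal/mol for the difluoromethyl member, which is downhill, not uphill.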